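`C[N:9](C)Cc1ccoc1.[CH3:8][Br:5]`

Note to self: read the drawn atoms before touching any number.

N9 carries two methyl groups and a methylene arm, and that methylene ties it to a five-membered furan ring. C8 is a plain methyl carbon whose fourth bond goes to Br5. The step as drawn: `C[N:9](C)Cc1ccoc1.[CH3:8][Br:5]>>C[N+:9](C)(Cc1ccoc1)[CH3:8].[Br-:5]`. Two bonds change here: N9-C8 forms and C8-Br5 breaks. The left side is a neutral pair. The right side has a positive charge on N9, which now bears four carbons, and a free bromide anion.

The step drawn here, read from left to right, is a Menshutkin reaction (an amine with an alkyl halide).

From these structures alone, what should the height and the end point be? The forecaster reasoned that the furan was too remote from N9 to count for much. It concluded that the amine would act like a simple trialkylamine and a good nucleophile. The forecaster judged the methyl carbon an easy target and bromide a competent leaving group. The forecaster assumed that bond making and bond breaking would run in one concerted event. It reasoned that the transition state would carry partial charge, and that the continuum would stabilise this charge incompletely. For the end point, the forecaster expected a negative reaction energy because the product ions would be strongly solvated. It thought the energy release would stay limited because a carbon-bromine bond that it mistook for a strong one (the bond is in fact comparatively weak) would be traded for a carbon-nitrogen bond while charges were created.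

Now the calculation. Energies are given in electronic energy at ωB97M-V/def2-TZVP//B3LYP-D3(BJ)/ma-def2-SVP (with p functions on hydrogen) in a conductor-like polarizable continuum model of acetonitrile, unless something else is named, and a barrier is counted from the separated molecules; the geometries were optimised in that medium too. The saddle point sits at a barrier in electronic energy above the separated molecules at ωB97M-V/def2-TZVP//B3LYP-D3(BJ)/ma-def2-SVP (with p functions on hydrogen) in a conductor-like polarizable continuum model of acetonitrile that comes to 10.3 kcal/mol. On the height of this saddle point, the blind forecast of 22.0 kcal/mol for the barrier in electronic energy above the separated molecules at ωB97M-V/def2-TZVP//B3LYP-D3(BJ)/ma-def2-SVP (with p functions on hydrogen) in a conductor-like polarizable continuum model of acetonitrile was 11.7 kcal/mol too high.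

Same saddle point, next kind of energy. Zero-point motion brings a barrier in electronic energy with zero-point energy above the separated molecules at ωB97M-V/def2-TZVP//B3LYP-D3(BJ)/ma-def2-SVP (with p functions on hydrogen) in a conductor-like polarizable continuum model of acetonitrile that comes to 11.7 kcal/mol. Next comes a barrier in enthalpy above the separated molecules at ωB97M-V/def2-TZVP//B3LYP-D3(BJ)/ma-def2-SVP (with p functions on hydrogen) in a conductor-like polarizable continuum model of acetonitrile that comes to 11.6 kcal/mol. The free energy then enters as a barrier in free energy (harmonic, 1 atm) above the separated molecules at ωB97M-V/def2-TZVP//B3LYP-D3(BJ)/ma-def2-SVP (with p functions on hydrogen) in a conductor-like polarizable continuum model of acetonitrile that comes to 22.1 kcal/mol. Changing the treatment of the soft vibrations gives a barrier in free energy (low modes after Grimme, 1 atm) above the separated molecules at ωB97M-V/def2-TZVP//B3LYP-D3(BJ)/ma-def2-SVP (with p functions on hydrogen) in a conductor-like polarizable continuum model of acetonitrile that comes to 22.8 kcal/mol.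

The standard state says at what pressure or concentration each species is taken to be when its free energy is counted. Changing it gives a barrier in free energy (harmonic, 1 M) above the separated molecules at ωB97M-V/def2-TZVP//B3LYP-D3(BJ)/ma-def2-SVP (with p functions on hydrogen) in a conductor-like polarizable continuum model of acetonitrile that comes to 20.2 kcal/mol. Its counterpart for the soft vibrations is a barrier in free energy (low modes after Grimme, 1 M) above the separated molecules at ωB97M-V/def2-TZVP//B3LYP-D3(BJ)/ma-def2-SVP (with p functions on hydrogen) in a conductor-like polarizable continuum model of acetonitrile that comes to 20.9 kcal/mol.

Now keep the geometries and change the functional. With the saddle point and the minima on both sides kept as optimised at B3LYP-D3(BJ)/ma-def2-SVP (with p functions on hydrogen), the barrier in electronic energy above the separated molecules in a conductor-like polarizable continuum model of acetonitrile comes to 4.3 kcal/mol at B3LYP-D3(BJ)/ma-def2-SVP (with p functions on hydrogen), 8.0 kcal/mol at PBE0-D3(BJ)/def2-TZVP, 9.9 kcal/mol at ωB97X-D/def2-TZVP and 10.3 kcal/mol at ωB97M-V/def2-TZVP.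

Last come the solvent shifts, three continuum models on one set of geometries. Going from the gas phase to a conductor-like polarizable continuum model of dichloromethane at B3LYP-D3(BJ)/ma-def2-SVP (with p functions on hydrogen), both on the geometries optimised in a conductor-like polarizable continuum model of acetonitrile, in electronic energy, lowers the barrier, counted from the separated molecules, by 6.3 kcal/mol. Going from the gas phase to a conductor-like polarizable continuum model of acetonitrile at B3LYP-D3(BJ)/ma-def2-SVP (with p functions on hydrogen), both on the geometries optimised in a conductor-like polarizable continuum model of acetonitrile, in electronic energy, lowers the barrier, counted from the separated molecules, by 7.1 kcal/mol. Going from the gas phase to a conductor-like polarizable continuum model of water at B3LYP-D3(BJ)/ma-def2-SVP (with p functions on hydrogen), both on the geometries optimised in a conductor-like polarizable continuum model of acetonitrile, in electronic energy, lowers the barrier, counted from the separated molecules, by 7.3 kcal/mol.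

Where does the step lead? The path ends with a reaction energy in electronic energy between the minima at the two ends of the path at ωB97M-V/def2-TZVP//B3LYP-D3(BJ)/ma-def2-SVP (with p functions on hydrogen) in a conductor-like polarizable continuum model of acetonitrile that comes to -27.8 kcal/mol. The step also has a reaction energy in electronic energy between the minima at the two ends of the path at B3LYP-D3(BJ)/ma-def2-SVP (with p functions on hydrogen) in a conductor-like polarizable continuum model of acetonitrile that comes to -30.1 kcal/mol. The calculation adds a reaction energy in electronic energy between the separate, relaxed molecules of the two sides at ωB97M-V/def2-TZVP//B3LYP-D3(BJ)/ma-def2-SVP (with p functions on hydrogen) in a conductor-like polarizable continuum model of acetonitrile that comes to -25.2 kcal/mol. The blind forecast of -12.0 kcal/mol for the reaction energy in electronic energy between the separate, relaxed molecules of the two sides at ωB97M-V/def2-TZVP//B3LYP-D3(BJ)/ma-def2-SVP (with p functions on hydrogen) in a conductor-like polarizable continuum model of acetonitrile was 13.2 kcal/mol too high.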